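Notes to self, one step to walk through: `C[N-:4][N+:5]#[C:6]c1ccc(C#N)cc1.CN(C)[C:8]#[N:3]>>CN(C)[c:8]1[n:4](C)[n:5][c:6](-c2ccc(C#N)cc2)[n:3]1`.

Start with what sits on the reacting atoms. N4 carries a methyl group and the formal negative charge, and N5 next to it carries the formal positive charge. C6 is triple-bonded to N5 and carries a benzene ring with a cyano group para to it; that cyano group is drawn unchanged on the right. In the other molecule, C8 carries a dimethylamino group and is triple-bonded to N3, the open end of that triple bond. Partner A is `C[N-:4][N+:5]#[C:6]c1ccc(C#N)cc1`, which bears N4, N5 and C6, and partner B is `CN(C)[C:8]#[N:3]`, which bears N3 and C8. The step drawn here, read from left to right, is a 1,3-dipolar cycloaddition of a nitrile imine to a cyano group.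

The drawing pairs C6 with N3 and N4 with C8, so a ring closes. Two bonds form, C6-N3 and N4-C8. The new ring has five members. What stays open: do these two bonds form in a single event or through an intermediate, and which one gets going first? Which partner gives electrons? Where on the path does the saddle point lie, how high is it, and where does the step end?

By bond order is meant the Wiberg bond order in the IAO basis, by charge the IAO charge, at B3LYP-D3(BJ)/def2-SVP. Along the path the bonds change in one stage, and along the path N4-C8 lags behind C6-N3. The optimised saddle point has 2.00 Å for C6-N3 and 2.72 Å for N4-C8 at the transition state. The two new bonds end up with C6-N3 at 1.37 Å at the product end of the path and N4-C8 at 1.37 Å.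

How far has each bond come at the saddle point? The calculation has a C6-N3 bond order of 0.32 at the transition state and an N4-C8 bond order of 0.08. C6-N3 has made 25% of its change in bond order, and N4-C8 has made 7% of its change in bond order. The two drawn triple bonds show a C6-N5 bond order of 1.96 and an N3-C8 bond order of 2.51. On average the two forming bonds stand at 16% of their change in bond order, and the transition state is early.

Now the direction of electron flow. Partner B has given up 0.13 e of charge at the transition state, and partner A has taken up 0.13 e of charge at the transition state. For N3 the path starts with a charge of -0.35 e on N3 at the reactant end of the path and arrives at a charge of -0.31 e on N3 at the transition state. On the orbital side, the gap from the HOMO of partner B to the LUMO of partner A at B3LYP-D3(BJ)/def2-SVP, 4.5 eV, is smaller than the gap from the HOMO of partner A to the LUMO of partner B at B3LYP-D3(BJ)/def2-SVP, 6.8 eV.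

Next, the energies. Energies are given in free energy (low modes after Grimme, 1 M) at ωB97M-V/def2-TZVP//B3LYP-D3(BJ)/def2-SVP in the gas phase and a barrier is counted from the separated molecules, unless something else is named. How high is the climb? The calculation gives a 16.2 kcal/mol barrier at ωB97M-V/def2-TZVP//B3LYP-D3(BJ)/def2-SVP in the gas phase, in free energy (low modes after Grimme, 1 M), above the separated molecules. The step closes with a reaction energy of -76.1 kcal/mol at ωB97M-V/def2-TZVP//B3LYP-D3(BJ)/def2-SVP in the gas phase, in free energy (low modes after Grimme, 1 M), between the separate, relaxed molecules of the two sides.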